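`O=[C:8]=[CH2:1].O=[C:6]=[CH:4]F`

How are C1-C6 and C8-C4 made, and what is lost from the two starting molecules, in `O=[C:8]=[CH2:1].O=[C:6]=[CH:4]F>>O=[C:8]1[CH2:1][C:6](=O)[C@@H:4]1F`?

The step drawn here, read from left to right, is a [2+2] cycloaddition of two ketenes to a cyclobutane-1,3-dione.

Take the bonds in turn. C1-C6 forms and C8-C4 forms, and each new bond joins a carbon of one ketene to a carbon of the other. No atom leaves either molecule. What goes is one bond from each of two double bonds: C1-C8 drops to a single bond, and C4-C6 drops to a single bond. The left-hand molecule, `[CH2:1]=[C:8]=O`, is the unsubstituted ketene, with C8 as its central carbon and C1 as its methylene end. The other molecule, `O=[C:6]=[CH:4]F`, is a ketene with C6 as its central carbon, and its end carbon C4 carries one hydrogen and one fluorine. The product, `O=[C:8]1[CH2:1][C:6](=O)[CH:4]1F`, has a four-membered carbon ring in the order C1, C6, C4, C8, and C6 and C8 are its two carbonyl carbons.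

The energies are electronic, in the gas phase; a reaction energy is the difference between the separate, relaxed molecules of the two sides; the geometries come from B3LYP-D3(BJ)/def2-SVP and stay the same at both levels. This step's reaction energy is -30.0 kcal/mol at B3LYP/def2-SVP and -33.7 kcal/mol at B3LYP-D3(BJ)/def2-SVP: a shift of -3.7 kcal/mol. Over 52 counted steps of this class, the same change of level shifts the reaction energy by -7.3 kcal/mol in the median, by -7.9 kcal/mol to -5.2 kcal/mol in eight of ten; this step is not among those counted; it lies over that span. On a further step of the class, the class's rule gives that step's reaction energy at B3LYP-D3(BJ)/def2-SVP as the one at B3LYP/def2-SVP less 7.3 kcal/mol, usually to within 2.1 kcal/mol, that span's farthest reach from its median; such a margin covers the move from one level to the other and says nothing of the error left at the second. For this step the rule yields -30.0 kcal/mol less 7.3 kcal/mol, that is -37.3 kcal/mol; the value computed at B3LYP-D3(BJ)/def2-SVP is -33.7 kcal/mol; the difference, 3.6 kcal/mol, is outside the margin.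

How often such an estimate holds was counted on some computed cases of the class; for further cases it may hold less often.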